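`CS(=O)(=O)[N:3]=[N+:6]=[N-:4].CNC(=O)[CH:8]=[CH2:1]`

N3-C8 and N4-C1 are the two bonds that have to form in `CS(=O)(=O)[N:3]=[N+:6]=[N-:4].CNC(=O)[CH:8]=[CH2:1]>>CNC(=O)[C@H:8]1[N:3](S(C)(=O)=O)[N:6]=[N:4][CH2:1]1`. The step drawn here, read from left to right, is a 1,3-dipolar cycloaddition of an azide to an alkene. Partner A is `CS(=O)(=O)[N:3]=[N+:6]=[N-:4]`, which bears N3, N4 and N6, and partner B is `[CH2:1]=[CH:8]C(=O)NC`, which bears C1 and C8.

No bond is lost entirely as drawn. N3-N6 drops to a single bond, and C8-C1 drops to a single bond. N3 bears the methylsulfonyl group, C8 bears the amide carbonyl group, whose nitrogen carries a methyl group, and C1 is a methylene end. The product ring holds five atoms.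

Do the two new bonds arise on one passage, or does an intermediate stand between the two ends? In the calculation, the path runs in one stage.

What does the saddle point look like? In the optimised structure the reacting atoms form a ring of five atoms, with lengths of 2.19 Å for N3-C8 and 2.03 Å for N4-C1 at the transition state. The finished ring has N3-C8 at 1.47 Å at the product end of the path and N4-C1 at 1.48 Å.

The bond orders are of Wiberg's kind, in the IAO basis and the charges are IAO charges, at B3LYP-D3(BJ)/def2-SVP. How far has each new bond come at the saddle point? The structure there has an N3-C8 bond order of 0.29 at the transition state and an N4-C1 bond order of 0.43. Along the way, N3-C8 has covered 31% of the way to its product bond order, and N4-C1 has covered 43% of the way to its product bond order.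

What has happened to N3-N6 and C8-C1 at that point? These two stand at an N3-N6 bond order of 1.38 and a C8-C1 bond order of 1.50.

Where between reactant and product does this place the structure? On average the two forming bonds stand at 37% of their change in bond order, and the saddle point is early.

Which partner gives electrons, and across which orbital gap? Partner B has given up 0.11 e of charge at the transition state, and partner A has taken up 0.11 e of charge at the transition state. For the frontier orbitals, the gap from the HOMO of partner A to the LUMO of partner B at B3LYP-D3(BJ)/def2-SVP, 7.3 eV, is larger than the gap from the HOMO of partner B to the LUMO of partner A at B3LYP-D3(BJ)/def2-SVP, 4.8 eV.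

How high is the barrier? Unless something else is named, an energy here is a free energy (low modes after Grimme, 1 M) at ωB97M-V/def2-TZVP on geometries from B3LYP-D3(BJ)/def2-SVP in the gas phase and a barrier is counted from the separated molecules. The climb comes out as a barrier of 28.4 kcal/mol in free energy (low modes after Grimme, 1 M) above the separated molecules at ωB97M-V/def2-TZVP//B3LYP-D3(BJ)/def2-SVP in the gas phase.

What does it cost to bend each partner into shape? For the two partners, the electronic distortion energy of partner B at B3LYP-D3(BJ)/def2-SVP in the gas phase, 7.5 kcal/mol, is smaller than that of partner A, 27.3 kcal/mol. Once the attraction between them is counted, the 27.3 kcal/mol of electronic energy to distort partner A, the 7.5 kcal/mol of electronic energy to distort partner B and the electronic interaction energy of -29.0 kcal/mol between them add up to the barrier of 5.8 kcal/mol in electronic energy above the separated molecules at B3LYP-D3(BJ)/def2-SVP in the gas phase.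

Where does the step end? The closed ring lies at a -15.9 kcal/mol reaction energy in free energy (low modes after Grimme, 1 M) between the separate, relaxed molecules of the two sides at ωB97M-V/def2-TZVP//B3LYP-D3(BJ)/def2-SVP in the gas phase.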